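`[CH:9]#[N+:1][S-:8].C[C:6](C)=[CH:4]c1ccncc1`

Every member starts from the same reacting ends. In `[CH:9]#[N+:1][S-:8]`, C9 bears a hydrogen, N1 stands in the middle and S8 stands at the other end. In the alkene, C6 carries two methyl groups, while C4 carries one hydrogen and a ring. For the 4-pyridyl member the reaction is `[CH:9]#[N+:1][S-:8].C[C:6](C)=[CH:4]c1ccncc1>>C[C:6]1(C)[S:8][N:1]=[CH:9][C@@H:4]1c1ccncc1`. C9-C4 forms, S8-C6 forms, N1-C9 drops from a triple to a double bond, and C4-C6 drops to a single bond. The product `CC1(C)SN=C[C@@H]1c1ccncc1` has a five-membered ring of sulfur, nitrogen and three carbons.

What changes from member to member? Only the ring on C4. In `CC(C)=Cc1ccncc1`, the 4-pyridyl member, the ring nitrogen stands opposite the point of attachment. The oxazol-2-yl member, `CC(C)=Cc1ncco1`, has a five-membered ring joined through the carbon between its oxygen and its nitrogen. A single chlorine sits on a ring carbon next to the attachment in `CC(C)=Cc1ccccc1Cl`, the 2-chlorophenyl member. Fluorine occupies all five free ring positions in `CC(C)=Cc1c(F)c(F)c(F)c(F)c1F`, the pentafluorophenyl member. In `CC(C)=Cc1cccnc1`, the 3-pyridyl member, one ring carbon separates the ring nitrogen from the attachment. As drawn, these make three groups: both pyridyl rings have a hydrogen-bearing carbon on each side of the attachment, the 2-chlorophenyl and pentafluorophenyl rings have halogen beside it, and the oxazol-2-yl ring has a heteroatom on each side.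

What order might the barriers take? The forecaster reasoned that the two methyl groups would enrich the alkene in electrons and that rings pulling electrons out of it would lower the barrier. It judged that the pentafluorophenyl ring would pull hardest and that this member would have the lowest barrier. The 4-pyridyl member should come next, with its nitrogen opposite the attachment. The forecaster thought that the 3-pyridyl ring would withdraw mainly inductively and would give a smaller lowering. The oxazol-2-yl member was expected after the pyridyls, with a weaker pull and heteroatom lone pairs close to the incoming C9. The 2-chlorophenyl member should have the highest barrier, with inductive withdrawal alone and an ortho chlorine expected in the path of C9.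

Now the climb itself. Energies are given in electronic energy at ωB97M-V/def2-TZVP//B3LYP-D3(BJ)/def2-SVP in the gas phase, unless something else is named, and a barrier is counted from the separated molecules. The blind forecast that the barriers would rise in the order the pentafluorophenyl member, the 4-pyridyl member, the 3-pyridyl member, the oxazol-2-yl member and the 2-chlorophenyl member does not hold: in rising order of the barrier in electronic energy above the separated molecules at ωB97M-V/def2-TZVP//B3LYP-D3(BJ)/def2-SVP in the gas phase: the 2-chlorophenyl member, 9.8 kcal/mol, and the 3-pyridyl member, 10.0 kcal/mol, and the 4-pyridyl member, 10.0 kcal/mol, about the same; the oxazol-2-yl member, 11.1 kcal/mol, and the pentafluorophenyl member, 11.6 kcal/mol, about the same. Across the five rings the calculation spans a range of 1.8 kcal/mol between the lowest and the highest value of the barrier in electronic energy above the separated molecules at ωB97M-V/def2-TZVP//B3LYP-D3(BJ)/def2-SVP in the gas phase in the series.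

What does the saddle point look like in each member? The optimised structures have C9-C4 at 2.20 Å and S8-C6 at 2.87 Å at the transition state of the 2-chlorophenyl member and C9-C4 at 2.20 Å and S8-C6 at 2.86 Å at the transition state of the 3-pyridyl member. Beside these stand C9-C4 at 2.21 Å and S8-C6 at 2.84 Å at the transition state of the 4-pyridyl member and C9-C4 at 2.23 Å and S8-C6 at 2.83 Å at the transition state of the pentafluorophenyl member. There is also C9-C4 at 2.20 Å and S8-C6 at 2.77 Å at the transition state of the oxazol-2-yl member. Does the S8-C6 distance go along with the barrier?

Among the five members, in every pair that differs in both, the lower barrier in electronic energy above the separated molecules at ωB97M-V/def2-TZVP//B3LYP-D3(BJ)/def2-SVP in the gas phase goes with the longer S8-C6 distance at the transition state; in two further pairs the barrier differs though that distance does not.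

Now the energy of the whole reaction. The calculation gives a reaction energy of -52.2 kcal/mol in electronic energy between the separate, relaxed molecules of the two sides at ωB97M-V/def2-TZVP//B3LYP-D3(BJ)/def2-SVP in the gas phase for the 2-chlorophenyl member. Next comes a reaction energy of -51.8 kcal/mol in electronic energy between the separate, relaxed molecules of the two sides at ωB97M-V/def2-TZVP//B3LYP-D3(BJ)/def2-SVP in the gas phase for the 3-pyridyl member. Beside these stands a reaction energy of -51.1 kcal/mol in electronic energy between the separate, relaxed molecules of the two sides at ωB97M-V/def2-TZVP//B3LYP-D3(BJ)/def2-SVP in the gas phase for the 4-pyridyl member. The fluorinated ring brings a reaction energy of -49.6 kcal/mol in electronic energy between the separate, relaxed molecules of the two sides at ωB97M-V/def2-TZVP//B3LYP-D3(BJ)/def2-SVP in the gas phase for the pentafluorophenyl member. The five-membered ring brings a reaction energy of -49.1 kcal/mol in electronic energy between the separate, relaxed molecules of the two sides at ωB97M-V/def2-TZVP//B3LYP-D3(BJ)/def2-SVP in the gas phase for the oxazol-2-yl member. Does the reaction energy go along with the barrier here?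

Among the five members, in every pair that differs in both, the lower barrier in electronic energy above the separated molecules at ωB97M-V/def2-TZVP//B3LYP-D3(BJ)/def2-SVP in the gas phase goes with the lower reaction energy between the separate, relaxed molecules of the two sides.

Next, the progress of the bonds at the saddle point. Bond orders are Wiberg bond orders in the IAO basis, at B3LYP-D3(BJ)/def2-SVP. The transition state is early in all five members. For two of the rings, the two forming bonds have made 30% of their change in bond order on average at the transition state of the oxazol-2-yl member, and the two forming bonds have made 26% of their change in bond order on average at the transition state of the 2-chlorophenyl member. For the remaining three, the two forming bonds have made 27% of their change in bond order on average at the transition state of the pentafluorophenyl member, the two forming bonds have made 27% of their change in bond order on average at the transition state of the 3-pyridyl member, and the two forming bonds have made 27% of their change in bond order on average at the transition state of the 4-pyridyl member.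

How evenly do the two bonds change? The calculation finds a synchronicity of 0.96 at the transition state of the oxazol-2-yl member and a synchronicity of 0.93 at the transition state of the pentafluorophenyl member. The pyridyl rings have a synchronicity of 0.90 at the transition state of the 4-pyridyl member and a synchronicity of 0.88 at the transition state of the 3-pyridyl member, and the chlorinated ring has a synchronicity of 0.87 at the transition state of the 2-chlorophenyl member. C9-C4 and S8-C6 are about equally far along at the transition state of the pentafluorophenyl member. Likewise, at the transition state of the oxazol-2-yl member, C9-C4 and S8-C6 are about equally far along.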